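Read from the structures, `c1ccc([C:7]#[N+:3][CH2-:9])cc1` carries a phenyl group on C7, and a triple bond joins C7 to N3, which bears a formal positive charge. N3 is also bonded to C9, a methylene end with two hydrogens and a formal negative charge. The second molecule, `C1COC([C:5]#[CH:6])O1`, is a terminal alkyne: C5 and C6 share a triple bond, C6 bears one hydrogen, and C5 bears a dioxolane ring. The ring carbon attached to C5 carries two oxygen atoms and one hydrogen. The reaction as drawn is `c1ccc([C:7]#[N+:3][CH2-:9])cc1.C1COC([C:5]#[CH:6])O1>>c1ccc([C:7]2=[N:3][CH2:9][CH:6]=[C:5]2C2OCCO2)cc1`. As drawn, from left to right, this step is a 1,3-dipolar cycloaddition of a nitrile ylide to an alkyne. Two bonds form, C7-C5 and C9-C6. The first joins the phenyl-bearing end of the ylide to the alkyne carbon that bears the dioxolane ring, and the second joins the methylene end to the terminal alkyne carbon. The triple bond C5-C6 drops to a double bond. The formal charges on N3 and C9 are gone in the neutral product, `[CH:6]1=[C:5](C2OCCO2)[C:7](c2ccccc2)=[N:3][CH2:9]1`. Its new five-membered ring contains C7, N3, C9, C6 and C5. In this ring, C7 bears the phenyl group and a double bond to N3, C9 is a methylene group between N3 and C6, and C6 bears its hydrogen and a double bond to C5, which bears the dioxolane ring. Counted from the complex of the two partners: electronic energies, gas phase, geometries from B3LYP-D3(BJ)/def2-SVP throughout. The barrier of this step: 6.3 kcal/mol at B3LYP-D3(BJ)/def2-SVP; 7.8 kcal/mol at ωB97M-V/def2-TZVP; the move, +1.5 kcal/mol. Over 42 steps of the class, computed alike, that change has a median of +1.2 kcal/mol; its middle eight tenths run from +0.4 kcal/mol to +1.8 kcal/mol: this step lies inside that span. Add the class's median to a barrier at B3LYP-D3(BJ)/def2-SVP: in eight of ten or more of these steps the sum lay within 0.8 kcal/mol of the barrier at ωB97M-V/def2-TZVP; on a next step of the class allow for as much. Left as it stands, this step's 6.3 kcal/mol at B3LYP-D3(BJ)/def2-SVP lies 1.5 kcal/mol from its barrier at ωB97M-V/def2-TZVP; with the median added the sum reads 7.5 kcal/mol and misses by 0.3 kcal/mol: within the allowance. This step is one of the 42 steps counted.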